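The trifluoromethoxy member: `C[C:1]#[N+:4][S-:6].C[C:5](C)=[CH:2]OC(F)(F)F>>C[C:1]1=[N:4][S:6][C:5](C)(C)[C@@H:2]1OC(F)(F)F`

The cyanomethyl member: `C[C:1]#[N+:4][S-:6].C[C:5](C)=[CH:2]CC#N>>C[C:1]1=[N:4][S:6][C:5](C)(C)[C@@H:2]1CC#N`

The pair shown is made of two reactions of a single class: each time, from left to right as drawn, a 1,3-dipolar cycloaddition of a nitrile sulfide to an alkene.

One swap separates the two drawings: the group on C2 is trifluoromethoxy in the trifluoromethoxy member and cyanomethyl in the cyanomethyl member. Left-hand side, in both: the nitrile sulfide, a chain C1, N4, S6 with a methyl on C1, a plus charge on N4 and a minus charge on S6; beside it a separate alkene, with C5 carrying two methyls and double-bonded to C2, which carries one hydrogen and the varied group. Right-hand side, in both: one molecule, a five-membered ring. The new bonds there are C1-C2 and S6-C5. No pair of atoms bonded on the left-hand side comes apart. Order changes as drawn: C1-N4 is triple on the left-hand side and double on the right, and C2-C5 drops to a single bond. The formal charges on N4 and S6 are gone. The varied group sits directly on C2, an atom whose bonds change: on an alkene carbon on the left-hand side, on a ring carbon bonded to C1 and C5 on the right. An oxygen joins it to C2 in the trifluoromethoxy member, a methylene carbon in the cyanomethyl member.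

The four reaction energies are electronic energies, computed for the gas phase; a reaction energy is, for both members, the difference between the separate, relaxed molecules of the two sides, left-hand side subtracted from right-hand side; reaction energies are ranked with their signs, the more negative being the lower, and not ranked at 1.0 kcal/mol or less apart; the four numbers rest on the structures optimised at B3LYP-D3(BJ)/def2-SVP. The trifluoromethoxy member has a reaction energy of -41.4 kcal/mol at B3LYP-D3(BJ)/def2-SVP, the cyanomethyl member one of -42.1 kcal/mol; with a difference of 0.7 kcal/mol no lower member is named. At B3LYP-D3(BJ)/def2-TZVP the reaction energy of the trifluoromethoxy member is -36.9 kcal/mol and that of the cyanomethyl member -38.1 kcal/mol; the two differ by 1.2 kcal/mol, with the cyanomethyl member the lower. The difference, the cyanomethyl member's reaction energy less the trifluoromethoxy member's, is what a formal exchange would cost or give: the cyanomethyl member's reaction forwards together with the trifluoromethoxy member's backwards. From B3LYP-D3(BJ)/def2-SVP to B3LYP-D3(BJ)/def2-TZVP, +4.5 kcal/mol is the shift of the trifluoromethoxy member's reaction energy and +4.0 kcal/mol that of the cyanomethyl member's; the difference was -0.7 kcal/mol and becomes -1.2 kcal/mol: a change of 0.5 kcal/mol. Within the class (1,131 counted pairs from 621 reactions), the median shift of a reaction energy is 3.6 kcal/mol in size, the median change of a difference 0.5 kcal/mol; eight in ten differences change by 1.1 kcal/mol or less; for the 879 pairs that can be ranked at B3LYP-D3(BJ)/def2-SVP, the ranking at B3LYP-D3(BJ)/def2-TZVP is the same in 820, reversed in none and too close to call in 59; the pairs counted for the class include this pair. Given a further pair from this class, the difference at B3LYP-D3(BJ)/def2-SVP serves as the estimate at B3LYP-D3(BJ)/def2-TZVP, to within 1.1 kcal/mol eight times out of ten; the ranking is kept in 820 of 879 ranked pairs; a difference changes by 0.5 kcal/mol in the median, a reaction energy on its own shifts by 3.6 kcal/mol: at least twice as much; what is measured is the change of level, not the error of either level. This pair: a change of 0.5 kcal/mol in the difference, within the 1.1 kcal/mol that covers eight pairs in ten; and a ranking is possible at B3LYP-D3(BJ)/def2-TZVP (the cyanomethyl member lower) but not at B3LYP-D3(BJ)/def2-SVP.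

How often such an estimate holds was counted on some computed cases of the class; for further cases it may hold less often.

With the geometries unchanged, a better level, ωB97M-V/def2-TZVP, gives reaction energies of -48.1 kcal/mol for the trifluoromethoxy member and -48.9 kcal/mol for the cyanomethyl member.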